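`C/[N:8]=[N+:4](\C)[N-:3]C(=O)C(F)(F)F.O=[N+]([O-])[CH:9]=[CH2:7]>>C[N:8]1[N:4](C)[N:3](C(=O)C(F)(F)F)[C@@H:9]([N+](=O)[O-])[CH2:7]1`

`COC(=O)[N-:3]/[N+:4](C)=[N:8]/C.O=[N+]([O-])[CH:9]=[CH2:7]>>COC(=O)[N:3]1[N:4](C)[N:8](C)[CH2:7][C@@H:9]1[N+](=O)[O-]`

Each of the two reactions drawn here, read from left to right, is a 1,3-dipolar cycloaddition of an azimine to an alkene.

One group differs, and it sits on N3: the trifluoroacetyl member has a trifluoroacetyl group there, the methoxycarbonyl member a methoxycarbonyl group. Both groups are joined to N3 through their carbonyl carbon. Beyond that carbon, the trifluoroacetyl member has a trifluoromethyl group and the methoxycarbonyl member a methoxy group. Note for later: N3 is a reacting atom, one end of the azimine, and it gains a bond. The varied group therefore stands directly on an atom of the forming ring, though outside the ring itself.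

The azimine in both members is a chain of three nitrogens: N8, N4, N3. N8 has a methyl group and a double bond to N4. N4 has a methyl group and the formal plus charge. N3 has the formal minus charge. The alkene in both members is nitroethene: C9 holds the nitro group and C7 is the methylene end.

Two bonds form, N8-C7 and N3-C9. No bond breaks. N8-N4 drops to a single bond, and C7-C9 drops to a single bond.

Each product is a saturated ring of five atoms, running N3, N4, N8, C7, C9 and back to N3. It has methyl groups on N4 and N8, the nitro group on C9, and the member's own group on N3. The formal charges on N3 and N4 are gone.

Two barriers that lie 1.0 kcal/mol or less apart count as too close to call; the two barriers have the same kind of zero: the separated molecules; the energies at both levels rest on the geometries optimised at B3LYP-D3(BJ)/def2-SVP; all barriers here are electronic energies in the gas phase.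

For the trifluoroacetyl member the barrier at M06-2X/def2-TZVP is 6.4 kcal/mol, for the methoxycarbonyl member it is 3.3 kcal/mol: the methoxycarbonyl member has the lower barrier, by 3.1 kcal/mol.

At ωB97M-V/def2-TZVP one finds a barrier of 5.6 kcal/mol for the trifluoroacetyl member and of 3.8 kcal/mol for the methoxycarbonyl member, a gap of 1.8 kcal/mol with the methoxycarbonyl member as the lower.

The trifluoroacetyl member's barrier moves by -0.8 kcal/mol from M06-2X/def2-TZVP to ωB97M-V/def2-TZVP, the methoxycarbonyl member's by +0.5 kcal/mol; the methoxycarbonyl member's barrier less the trifluoroacetyl member's makes a gap of -3.1 kcal/mol before the change and of -1.8 kcal/mol after, a move of 1.3 kcal/mol.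

With 210 pairs of 168 reactions of this class counted, a gap moves by 0.2 kcal/mol in the median where a barrier moves by 0.5 kcal/mol (sizes alone), and by 0.5 kcal/mol or less in eight pairs of ten; where the gap is called at M06-2X/def2-TZVP, in 139 pairs, the order holds at ωB97M-V/def2-TZVP in 128, turns in none and is too close to call in 11; this pair is among those counted.

Turning to a further pair of the class, what the gap is at M06-2X/def2-TZVP serves as the estimate at ωB97M-V/def2-TZVP, and eight of ten stay within 0.5 kcal/mol of that; against a gap's 0.2 kcal/mol, a barrier's own median move is 0.5 kcal/mol: twice as much or more; none of these numbers says how accurate either level is.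

For this pair the gap's move is 1.3 kcal/mol: beyond the 0.5 kcal/mol that covers eight cases of ten; the order of the two holds, with the methoxycarbonyl member the lower at M06-2X/def2-TZVP as at ωB97M-V/def2-TZVP.

How often such an estimate holds was counted on some computed cases of the class; for further cases it may hold less often.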